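`O=CC1CC[C:7](=[O+:4][O-:3])[CH2:8]C1`

The bonds at issue are H8-C8 and H8-O3, in the step `O=CC1CC[C:7](=[O+:4][O-:3])[CH2:8]C1>>O=C[C@@H]1CC[C:7]([O:4][OH:3])=[CH:8]C1`. H8-C8 breaks and H8-O3 forms, and the hydrogen H8 passes from the ring carbon C8 to the end oxygen O3. Two further bonds differ between the two sides as drawn: C8-C7 rises to a double bond, and C7-O4 drops to a single bond. On the left, O4 carries a formal positive charge and O3 a formal negative charge. On the right, both oxygens are neutral and remain joined to each other, with the former H8 now on O3. The ring of six carbons stays closed, and its aldehyde group carries no change in the drawing. The ring carbon that bears this group is drawn as a stereocentre on the right.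

The step drawn here, read from left to right, is a 1,4-shift of a hydrogen from the syn alkyl group of a carbonyl oxide to its end oxygen.

How high is the saddle point between these two ends? What becomes of that number when the kind of energy is changed? What becomes of it when the same geometries are passed to other levels? And where does the step end in energy?

Here the level is ωB97M-V/def2-TZVP//B3LYP-D3(BJ)/def2-SVP in the gas phase, energies are told in electronic energy and a barrier is measured from the reactant at its lowest located minimum, save where something else is named. For the climb from the carbonyl oxide to the saddle point, the calculation gives a 14.4 kcal/mol barrier at ωB97M-V/def2-TZVP//B3LYP-D3(BJ)/def2-SVP in the gas phase, in electronic energy, above the reactant at its lowest located minimum. The saddle point stays one and the same structure in the next few sentences; only the kind of energy quoted for it changes.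

Zero-point energy is the vibrational energy that a molecule keeps even in its lowest state. Once it enters, the step stands at an 11.5 kcal/mol barrier at ωB97M-V/def2-TZVP//B3LYP-D3(BJ)/def2-SVP in the gas phase, in electronic energy with zero-point energy, above the reactant at its lowest located minimum. Enthalpy is the next kind, with an 11.3 kcal/mol barrier at ωB97M-V/def2-TZVP//B3LYP-D3(BJ)/def2-SVP in the gas phase, in enthalpy, above the reactant at its lowest located minimum. Free energy brings a 12.0 kcal/mol barrier at ωB97M-V/def2-TZVP//B3LYP-D3(BJ)/def2-SVP in the gas phase, in free energy (harmonic, 1 atm), above the reactant at its lowest located minimum. The treatment of the low modes comes next, and the step shows an 11.8 kcal/mol barrier at ωB97M-V/def2-TZVP//B3LYP-D3(BJ)/def2-SVP in the gas phase, in free energy (low modes after Grimme, 1 atm), above the reactant at its lowest located minimum. The standard state closes the series, with a 12.0 kcal/mol barrier at ωB97M-V/def2-TZVP//B3LYP-D3(BJ)/def2-SVP in the gas phase, in free energy (harmonic, 1 M), above the reactant at its lowest located minimum and an 11.8 kcal/mol barrier at ωB97M-V/def2-TZVP//B3LYP-D3(BJ)/def2-SVP in the gas phase, in free energy (low modes after Grimme, 1 M), above the reactant at its lowest located minimum.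

Next the kind of energy returns to electronic energy and the structures are held fixed, with the functional and the basis set as the things that vary. One set of structures, the saddle point and the minima on both sides as optimised at B3LYP-D3(BJ)/def2-SVP, gives a barrier in electronic energy above the reactant at its lowest located minimum in the gas phase of 15.2 kcal/mol at B3LYP-D3(BJ)/def2-SVP, 16.5 kcal/mol at M06-2X/6-31G(d), 15.6 kcal/mol at M06-2X/def2-TZVP, 16.2 kcal/mol at ωB97X-D/def2-TZVP and 14.4 kcal/mol at ωB97M-V/def2-TZVP. Each of these levels also has its own shift against the level on which the geometries were optimised. Taking them in turn, from B3LYP-D3(BJ)/def2-SVP to M06-2X/6-31G(d)//B3LYP-D3(BJ)/def2-SVP the barrier, counted from the reactant at its lowest located minimum, rises by 1.3 kcal/mol; both barriers are in electronic energy in the gas phase. For the next pair, from B3LYP-D3(BJ)/def2-SVP to M06-2X/def2-TZVP//B3LYP-D3(BJ)/def2-SVP the barrier, counted from the reactant at its lowest located minimum, moves by 0.4 kcal/mol: the two values count as about the same; both barriers are in electronic energy in the gas phase. The remaining comparison is this: from B3LYP-D3(BJ)/def2-SVP to ωB97X-D/def2-TZVP//B3LYP-D3(BJ)/def2-SVP the barrier, counted from the reactant at its lowest located minimum, moves by 1.0 kcal/mol: the two values count as about the same; both barriers are in electronic energy in the gas phase.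

That leaves where the step leads, the right-hand structure with the former H8 on O3. The step has a reaction energy of -21.5 kcal/mol at ωB97M-V/def2-TZVP//B3LYP-D3(BJ)/def2-SVP in the gas phase, in electronic energy, between the minima at the two ends of the path. It also has a reaction energy of -19.1 kcal/mol at B3LYP-D3(BJ)/def2-SVP in the gas phase, in electronic energy, between the minima at the two ends of the path.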